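What do the four paths share? They start from the same two molecules, `C/[N+:6]([O-:8])=[CH:3]/C1CC1` and `C/[CH:9]=[CH:5]/CC#N`. In the dipole, N6 carries O8, a methyl group and a double bond to C3, and C3 carries the cyclopropyl ring. In the alkene, a double bond joins C9, which bears the methyl group, to C5, which bears the cyanomethyl group. Each path closes a ring of five atoms out of N6, O8, C3, C9 and C5.

What has to be known next is which ends meet. One pairing is drawn as `C/[N+:6]([O-:8])=[CH:3]/C1CC1.C/[CH:9]=[CH:5]/CC#N>>C[N:6]1[O:8][C@@H:5](CC#N)[C@H:9](C)[C@H:3]1C1CC1`: C3-C9 forms, O8-C5 forms, C3-N6 drops to a single bond and C9-C5 drops to a single bond. The other pairing is drawn as `C/[N+:6]([O-:8])=[CH:3]/C1CC1.C/[CH:9]=[CH:5]/CC#N>>C[N:6]1[O:8][C@@H:9](C)[C@H:5](CC#N)[C@H:3]1C1CC1`: C3-C5 forms, O8-C9 forms, C3-N6 drops to a single bond and C5-C9 drops to a single bond.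

Each pairing then goes by two names. The endo methyl-bearing carbon at carbon path leads to `C[C@H:9]1[C@H:5](CC#N)[O:8][N:6](C)[C@@H:3]1C1CC1`, the exo methyl-bearing carbon at carbon path to `C[C@H:9]1[C@H:5](CC#N)[O:8][N:6](C)[C@H:3]1C1CC1`. The exo methyl-bearing carbon at oxygen path leads to `C[C@@H:9]1[O:8][N:6](C)[C@H:3](C2CC2)[C@H:5]1CC#N`, the endo methyl-bearing carbon at oxygen path to `C[C@@H:9]1[O:8][N:6](C)[C@@H:3](C2CC2)[C@H:5]1CC#N`. Within a pairing the bonds made are the same, and the drawn products differ at C3.

Three things are open. How far have the new bonds come at each transition state? How high does each barrier stand? Can the paths be told apart at all?

To speak of how far a bond has come, a measure is needed: by bond order is meant the Wiberg bond order in the IAO basis, by charge the IAO charge, at B3LYP-D3(BJ)/def2-SVP. Start where the methyl-bearing carbon meets C3. In the calculation, C3-C9 has made 44% of its change in bond order at the transition state of the endo methyl-bearing carbon at carbon path, and O8-C5 has made 39% of its change in bond order. The exo name of that pairing comes next. Here C3-C9 has made 42% of its change in bond order at the transition state of the exo methyl-bearing carbon at carbon path, and O8-C5 has made 38% of its change in bond order. On the balance of the two bonds, C3-C9 and O8-C5 are about equally far along at the transition state of the exo methyl-bearing carbon at carbon path.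

Now the other pairing. The computed structures have it that C3-C5 has made 42% of its change in bond order at the transition state of the exo methyl-bearing carbon at oxygen path, and O8-C9 has made 40% of its change in bond order. For its endo name, C3-C5 has made 38% of its change in bond order at the transition state of the endo methyl-bearing carbon at oxygen path, and O8-C9 has made 39% of its change in bond order. On the balance of the two bonds there, at the transition state of the endo methyl-bearing carbon at oxygen path, O8-C9 and C3-C5 are about equally far along.

The heights are the next thing to ask for, and they need a convention: unless something else is named, an energy here is an electronic energy at ωB97M-V/def2-TZVP on geometries from B3LYP-D3(BJ)/def2-SVP in the gas phase and a barrier is counted from the separated molecules. The calculation places the four transition states in rising order of the barrier in electronic energy above the separated molecules at ωB97M-V/def2-TZVP//B3LYP-D3(BJ)/def2-SVP in the gas phase: the exo methyl-bearing carbon at oxygen path, 12.4 kcal/mol, and the endo methyl-bearing carbon at carbon path, 13.4 kcal/mol, about the same; the exo methyl-bearing carbon at carbon path, 17.1 kcal/mol, and the endo methyl-bearing carbon at oxygen path, 17.5 kcal/mol, about the same.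

What can be said of the two paths that share the opening of that list? The barrier in electronic energy above the separated molecules at ωB97M-V/def2-TZVP//B3LYP-D3(BJ)/def2-SVP in the gas phase of the exo methyl-bearing carbon at oxygen path and that of the endo methyl-bearing carbon at carbon path lie 1.0 kcal/mol apart, which counts as about the same. On naming one of them, the exo methyl-bearing carbon at oxygen path and the endo methyl-bearing carbon at carbon path lie too close to name a winner.

How do the other two paths stand against the exo methyl-bearing carbon at oxygen path? The barrier in electronic energy above the separated molecules at ωB97M-V/def2-TZVP//B3LYP-D3(BJ)/def2-SVP in the gas phase of the exo methyl-bearing carbon at carbon path lies 4.7 kcal/mol above that of the exo methyl-bearing carbon at oxygen path. Likewise, the barrier in electronic energy above the separated molecules at ωB97M-V/def2-TZVP//B3LYP-D3(BJ)/def2-SVP in the gas phase of the endo methyl-bearing carbon at oxygen path lies 5.1 kcal/mol above that of the exo methyl-bearing carbon at oxygen path. Across the series the calculation has a range of 5.1 kcal/mol between the lowest and the highest value of the barrier in electronic energy above the separated molecules at ωB97M-V/def2-TZVP//B3LYP-D3(BJ)/def2-SVP in the gas phase in the series.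

Where on its path does each transition state sit? The transition state of the endo methyl-bearing carbon at carbon path is central, and the transition state of the exo methyl-bearing carbon at oxygen path is central. Of the remaining two, the transition state of the exo methyl-bearing carbon at carbon path is central, and the transition state of the endo methyl-bearing carbon at oxygen path is early.

How is charge placed at the transition states of the close pair? One of them shows a charge of -0.45 e on O8 at the transition state of the endo methyl-bearing carbon at carbon path beside a charge of -0.17 e on C9. The other shows a charge of -0.44 e on O8 at the transition state of the exo methyl-bearing carbon at oxygen path beside a charge of -0.19 e on C5.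

And the products, measured against the starting molecules? They come out in rising order of the reaction energy in electronic energy between the separate, relaxed molecules of the two sides at ωB97M-V/def2-TZVP//B3LYP-D3(BJ)/def2-SVP in the gas phase: the exo methyl-bearing carbon at oxygen path, -34.8 kcal/mol, and the endo methyl-bearing carbon at carbon path, -34.7 kcal/mol, and the exo methyl-bearing carbon at carbon path, -34.0 kcal/mol, about the same; the endo methyl-bearing carbon at oxygen path, -32.5 kcal/mol.

One question is left for the close pair: what does the method of the geometries give for them? The calculation has a barrier on the endo methyl-bearing carbon at carbon path of 7.9 kcal/mol in electronic energy above the separated molecules at B3LYP-D3(BJ)/def2-SVP in the gas phase. Beside it stands a barrier on the exo methyl-bearing carbon at oxygen path of 7.4 kcal/mol in electronic energy above the separated molecules at B3LYP-D3(BJ)/def2-SVP in the gas phase.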